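The forecaster could see the two drawn structures, the list of bonds that change, and the fact that the six reacting atoms sit in a boat-shaped ring at the saddle point. It could see no energy, no distance and no bond order. The starting material is `C/[CH:2]=[CH:3]/[CH2:8][O:6]/[CH:7]=[CH:5]/c1ccncc1`, an ether in which O6 links an allyl arm and a vinyl arm. The product is the aldehyde `C[C@H:2]([CH:3]=[CH2:8])[C@@H:5](c1ccncc1)[CH:7]=[O:6]`. Reading one against the other, C5-C2 forms and O6-C8 breaks. C7-O6 rises to a double bond and C8-C3 rises to a double bond. C5-C7 drops to a single bond and C3-C2 drops to a single bond. The pyridyl ring stands on C5 and a methyl group on C2, the two carbons that are to be joined.

The forecaster reasoned that this is a shift through a closed ring with no intermediate. It thought that both partly made bonds would leave some radical or charge character on the two substituted carbons. In the forecaster's view the pyridyl ring would spread that character out and take something off the barrier of an unsubstituted ether. The boat shape was expected to cost several units of energy against a chair. The forecaster concluded that the boat penalty would outweigh the help from the ring. For the geometry, the forecaster assumed that the substituents at C5 and C2 would lengthen the new carbon-carbon contact, and it thought the carbon-oxygen bond would be stretched by a smaller amount. The forecaster judged that breaking would run slightly ahead of making, so that the saddle point should look like neither end of the path.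

Now to the optimised geometry. The ether bond starts as O6-C8 at 1.43 Å at the reactant end of the path, and the saddle point has O6-C8 at 2.10 Å at the transition state. On this distance, the forecast of 1.95 Å for O6-C8 came out 0.15 Å too short, which counts as a hit. The new bond ends up as C5-C2 at 1.56 Å at the product end of the path, while on top of the barrier the calculation finds C5-C2 at 2.52 Å at the transition state. The forecast of 2.30 Å for C5-C2 came out 0.22 Å too short.

How high is the climb? For everything that comes in energy units, the level is ωB97M-V/def2-TZVP//B3LYP-D3(BJ)/def2-SVP in the gas phase and the energies are given in electronic energy, unless something else is named; a barrier is counted from the minimum at the reactant end of the path. The rearrangement through the boat has a barrier in electronic energy above the minimum at the reactant end of the path at ωB97M-V/def2-TZVP//B3LYP-D3(BJ)/def2-SVP in the gas phase that comes to 34.1 kcal/mol. Set against that figure, the blind forecast of 30.0 kcal/mol for the barrier in electronic energy above the minimum at the reactant end of the path at ωB97M-V/def2-TZVP//B3LYP-D3(BJ)/def2-SVP in the gas phase came out 4.1 kcal/mol too low. The aldehyde side of the path lies at a reaction energy in electronic energy between the minima at the two ends of the path at ωB97M-V/def2-TZVP//B3LYP-D3(BJ)/def2-SVP in the gas phase that comes to -11.9 kcal/mol.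

What remains is where along the way the saddle point sits. A word on terms: by bond order is meant the Wiberg bond order in the IAO basis, by charge the IAO charge, at B3LYP-D3(BJ)/def2-SVP. In these terms O6-C8 has covered 68% of the way to its product bond order at the transition state, and C5-C2 has covered 25% of the way to its product bond order. Breaking does run ahead of making, but by more than the slight lead that the forecaster expected. The two forming and breaking bonds have made 46% of their change in bond order on average. As to the position of the saddle point, the blind forecast that the transition state would be central holds: the saddle point is central.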